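I start with what is drawn. The first partner is `C/[N+:8]([O-:2])=[CH:4]/c1cccc(C#N)c1`. N8 carries a methyl group and O2, and it bears the formal positive charge, while O2 bears the formal negative one. C4 is double-bonded to N8, and it carries one hydrogen and a benzene ring with a cyano group. The second partner is `FC[C:6]#[CH:9]`. C9 is the terminal alkyne carbon with its hydrogen. C6 carries the fluoromethyl group.

Now the whole step: `C/[N+:8]([O-:2])=[CH:4]/c1cccc(C#N)c1.FC[C:6]#[CH:9]>>C[N:8]1[O:2][CH:9]=[C:6](CF)[C@@H:4]1c1cccc(C#N)c1`.

As drawn, from left to right, this step is a 1,3-dipolar cycloaddition of a nitrone to an alkyne.

I read the changes off the drawing. Two bonds must form: C4-C6 and O2-C9. C4-N8 drops to a single bond. C6-C9, a triple bond as drawn, is a double bond in the product. In the product, N8, O2, C9, C6 and C4 make a ring of five atoms, and the fluoromethyl group sits on C6, next to C4.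

At the saddle point the reacting atoms form a ring of five atoms. I note where that structure comes from. The saddle point and the minima on both sides were optimised at B3LYP-D3(BJ)/def2-SVP, and every other level here is a single point on those geometries.

Two questions are open. What does each other level do to the barrier? How high does the barrier stand at each one?

Energies are given in electronic energy at B3LYP-D3(BJ)/def2-SVP in the gas phase and a barrier is counted from the separated molecules, unless something else is named.

I take the shifts now. I begin with the level that keeps the basis set of the geometry's own level. Here, set against B3LYP-D3(BJ)/def2-SVP, PBE0-D3(BJ)/def2-SVP//B3LYP-D3(BJ)/def2-SVP lowers the barrier, counted from the separated molecules, by 1.3 kcal/mol; both barriers are in electronic energy in the gas phase.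

Next I turn to the two levels on the other basis set. The first of them is a clear case: set against B3LYP-D3(BJ)/def2-SVP, M06-2X/def2-TZVP//B3LYP-D3(BJ)/def2-SVP raises the barrier, counted from the separated molecules, by 6.6 kcal/mol; both barriers are in electronic energy in the gas phase. I go on to the remaining one. Here, set against B3LYP-D3(BJ)/def2-SVP, ωB97M-V/def2-TZVP//B3LYP-D3(BJ)/def2-SVP raises the barrier, counted from the separated molecules, by 5.0 kcal/mol; both barriers are in electronic energy in the gas phase.

Now the barriers themselves, in the same order. For the geometry's own level, the calculation gives a 6.5 kcal/mol barrier at B3LYP-D3(BJ)/def2-SVP in the gas phase, in electronic energy, above the separated molecules. Next I write down a 5.2 kcal/mol barrier at PBE0-D3(BJ)/def2-SVP//B3LYP-D3(BJ)/def2-SVP in the gas phase, in electronic energy, above the separated molecules. Then comes a 13.1 kcal/mol barrier at M06-2X/def2-TZVP//B3LYP-D3(BJ)/def2-SVP in the gas phase, in electronic energy, above the separated molecules. The remaining level gives an 11.5 kcal/mol barrier at ωB97M-V/def2-TZVP//B3LYP-D3(BJ)/def2-SVP in the gas phase, in electronic energy, above the separated molecules.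

What lies between the two ends of the step? I keep the same order of levels. The computed starting value is a reaction energy of -48.7 kcal/mol at B3LYP-D3(BJ)/def2-SVP in the gas phase, in electronic energy, between the separate, relaxed molecules of the two sides. Next I have a reaction energy of -56.1 kcal/mol at PBE0-D3(BJ)/def2-SVP//B3LYP-D3(BJ)/def2-SVP in the gas phase, in electronic energy, between the separate, relaxed molecules of the two sides. Then I note a reaction energy of -46.5 kcal/mol at M06-2X/def2-TZVP//B3LYP-D3(BJ)/def2-SVP in the gas phase, in electronic energy, between the separate, relaxed molecules of the two sides. I close the list with a reaction energy of -49.9 kcal/mol at ωB97M-V/def2-TZVP//B3LYP-D3(BJ)/def2-SVP in the gas phase, in electronic energy, between the separate, relaxed molecules of the two sides.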